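As drawn, the reaction puts a terminal alkyne beside an aryl azide: `C1C[C@@H]([C@H](N2CCN(c3ccccc3)CC2)CN1C[C:5]#[CH:1])O.[N+:7](=[N:2]c1ccc(OC)cc1)=[N-:9]>>C1CN([C@@H]2CN(CC[C@@H]2O)C[c:5]2[n:9][n:7][n:2]([cH:1]2)-c2ccc(cc2)OC)CCN1c1ccccc1`. In the substrate, C1 carries a hydrogen, and C5 carries a methylene group joined to a ring nitrogen. That ring holds a hydroxyl group and a phenylpiperazine group, and neither of them sits on a reacting atom. In the anisyl azide, N2 sits on a benzene ring with a methoxy group at the opposite position, N7 is the middle nitrogen and N9 is the outer one.

This is a cycloaddition of an azide to a terminal alkyne that gives the 1,4-triazole.

Two bonds form, C1-N2 and C5-N9, and they close the triazole ring of the product.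

What would one make of this from the structures? The forecaster reasoned that the alkyne was unactivated because its one substituent offered little conjugation and only a mild inductive pull. It reasoned that the anisyl group would do little to narrow the frontier gap. The forecaster expected the barrier to come mostly from bending the azide and the alkyne. It thought that contact between the large substrate and the aryl azide might lower the barrier a little further. The forecaster pictured the two forming bonds as slightly unequal at the saddle point. It reasoned that C1-N2 should be the shorter one because N2 carried much of the azide's donor density and C1 was the unhindered terminal carbon. It reasoned that C5-N9 should be the longer one because C5 carried the substituent and N9 was the more weakly engaged terminus.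

How high is the step?

The geometries and energies were taken from a neural network potential, OrbMol v2. The potential was trained to match ωB97M-V/def2-TZVPD. A small network trained on like steps at the potential's target DFT level corrected both geometries and energies.

Now the saddle point itself. In the computed structure, C1-N2 in the transition state, 2.13 Å, is shorter than C5-N9, 2.17 Å. The blind forecast of 2.10 Å for C1-N2 in the transition structure proved 0.03 Å too short. On the substituted side, the guess of 2.22 Å for C5-N9 ended up 0.05 Å too long. The triazole ring has C1-N2 at 1.35 Å at the path's product end and C5-N9 measuring 1.36 Å at the path's end.

How much bonding do those distances carry? Bond orders (Wiberg) and charges are from GFN2-xTB. The two new contacts show C1-N2 with a bond order of 0.25 at the saddle and C5-N9 with a bond order of 0.26. Inside the alkyne and azide units stand C1-C5 with a bond order of 2.59, N2-N7 with a bond order of 1.44 and N7-N9 with a bond order of 2.08.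

Barriers are counted from the separate molecules, as gas-phase electronic energy. The climb comes out as a 13.9 kcal/mol barrier. The blind forecast of 19.0 kcal/mol for the barrier proved 5.1 kcal/mol too high. The whole step has a -77.5 kcal/mol reaction energy, between the separated, relaxed molecules of both sides. The path began from a single starting conformer.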